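`C[S:3][O:8][C@@H:7](C1CCCC1)[C:4]#[CH:9]`

Let's start at the whiteboard with the ring of the reacting atoms at the saddle point, five atoms in all, S3, O8, C7, C4 and C9, and with the step they belong to: `C[S:3][O:8][C@@H:7](C1CCCC1)[C:4]#[CH:9]>>C[S@@:3]([CH:9]=[C:4]=[CH:7]C1CCCC1)=[O:8]`. The step drawn here, read from left to right, is a [2,3]-sigmatropic rearrangement of a propargylic sulfenate to an allenyl sulfoxide.

Let's read the drawing slowly. On the left, S3 carries a methyl group and is joined to O8, and O8 is joined to C7. C7 carries the cyclopentyl group and a hydrogen and is joined to C4, and C4 and C9 make up the alkyne at the end of the chain. On the right, S3 keeps its methyl group, O8 is double-bonded to it, and C9, C4 and C7 make up an allene with C9 bonded to S3. So C9-S3 forms and C7-O8 breaks. C4-C7 rises to a double bond, and O8-S3 gains double-bond character. C9-C4 is drawn triple on the left and double on the right.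

Now we have three open questions. How high does the saddle point stand above the reactant? Where does the product stand relative to the reactant? How far do those two numbers differ from one level to another?

The saddle point and the minima on both sides were optimised at B3LYP-D3(BJ)/def2-SVP, and every other level we take up today is a single point on those geometries. The setting, unless another is named: electronic energy, B3LYP-D3(BJ)/def2-SVP, the gas phase, with a barrier measured from the reactant at its lowest located minimum. For the height, the calculation finds a barrier that comes to 21.3 kcal/mol above the reactant at its lowest located minimum, in electronic energy at B3LYP-D3(BJ)/def2-SVP in the gas phase. For the two ends of the step, we write down a reaction energy of 4.0 kcal/mol between the reactant and the product, each at its lowest located minimum, in electronic energy at B3LYP-D3(BJ)/def2-SVP in the gas phase.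

We keep the basis set and take the dispersion term away: what then? We write a barrier that comes to 21.8 kcal/mol above the reactant at its lowest located minimum, in electronic energy at B3LYP/def2-SVP//B3LYP-D3(BJ)/def2-SVP in the gas phase on the board. Beside it goes a reaction energy of 5.5 kcal/mol between the reactant and the product, each at its lowest located minimum, in electronic energy at B3LYP/def2-SVP//B3LYP-D3(BJ)/def2-SVP in the gas phase. At B3LYP-D3(BJ)/def2-SVP, in electronic energy, the D3(BJ) dispersion term moves the barrier, counted from the reactant at its lowest located minimum, by 0.5 kcal/mol: the two values count as about the same.

With the dispersion term still off, we change the basis set. The next line on the board is a barrier that comes to 20.2 kcal/mol above the reactant at its lowest located minimum, in electronic energy at B3LYP/6-31G(d)//B3LYP-D3(BJ)/def2-SVP in the gas phase. The same single point carries a reaction energy of 2.1 kcal/mol between the reactant and the product, each at its lowest located minimum, in electronic energy at B3LYP/6-31G(d)//B3LYP-D3(BJ)/def2-SVP in the gas phase. Set against B3LYP-D3(BJ)/def2-SVP, B3LYP/6-31G(d)//B3LYP-D3(BJ)/def2-SVP lowers the barrier, counted from the reactant at its lowest located minimum, by 1.1 kcal/mol; both barriers are in electronic energy in the gas phase.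

Now we put the dispersion term back and change the basis set again. This single point brings a barrier that comes to 15.7 kcal/mol above the reactant at its lowest located minimum, in electronic energy at B3LYP-D3(BJ)/def2-TZVP//B3LYP-D3(BJ)/def2-SVP in the gas phase. With it comes a reaction energy of -9.0 kcal/mol between the reactant and the product, each at its lowest located minimum, in electronic energy at B3LYP-D3(BJ)/def2-TZVP//B3LYP-D3(BJ)/def2-SVP in the gas phase. Set against B3LYP-D3(BJ)/def2-SVP, B3LYP-D3(BJ)/def2-TZVP//B3LYP-D3(BJ)/def2-SVP lowers the barrier, counted from the reactant at its lowest located minimum, by 5.6 kcal/mol; both barriers are in electronic energy in the gas phase.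

Last, we keep that basis set and change the functional. Here the board gets a barrier that comes to 22.2 kcal/mol above the reactant at its lowest located minimum, in electronic energy at ωB97X-D/def2-TZVP//B3LYP-D3(BJ)/def2-SVP in the gas phase. Next to that stands a reaction energy of -7.1 kcal/mol between the reactant and the product, each at its lowest located minimum, in electronic energy at ωB97X-D/def2-TZVP//B3LYP-D3(BJ)/def2-SVP in the gas phase. Set against B3LYP-D3(BJ)/def2-SVP, ωB97X-D/def2-TZVP//B3LYP-D3(BJ)/def2-SVP moves the barrier, counted from the reactant at its lowest located minimum, by 0.9 kcal/mol: the two values count as about the same; both barriers are in electronic energy in the gas phase.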